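The ring of five reacting atoms at the saddle point takes three atoms from one molecule and two from the other, and the reaction as drawn shows which: `Br[C:6]#[N+:9][O-:7].CN(C)C(=O)[C:8]#[N:4]>>CN(C)C(=O)[c:8]1[o:7][n:9][c:6](Br)[n:4]1`. As drawn, from left to right, this step is a 1,3-dipolar cycloaddition of a nitrile oxide to a nitrile.

The nitrile oxide is `Br[C:6]#[N+:9][O-:7]`, and its reacting chain runs from C6 through N9 to O7. C6 bears a bromine atom and, besides N9, nothing else. N9 carries the formal positive charge and O7 the formal negative charge, and neither of these two atoms bears any other group. The nitrile is `CN(C)C(=O)[C:8]#[N:4]`. Its cyano group supplies C8 and N4. N4 is a terminal atom with no substituent. C8 carries a dimethylamide group through its carbonyl carbon, and the carbonyl oxygen and the amide nitrogen with its two methyl groups are attached to that carbon.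

Two new bonds close the ring of the product, `CN(C)C(=O)[c:8]1[o:7][n:9][c:6](Br)[n:4]1`. C6-N4 forms between the bromine-bearing carbon of the nitrile oxide and the nitrogen end of the cyano group. O7-C8 forms between the oxygen of the nitrile oxide and the cyano carbon that bears the amide. The labels thus join carbon to nitrogen at one end of the nitrile oxide and oxygen to carbon at the other. Within the two molecules, the triple bond C6-N9 drops to a double bond, and the triple bond N4-C8 drops to a double bond. N9-O7 is drawn as a single bond on both sides of the arrow, and the product carries no formal charge on N9 or O7.

Reading around the drawn product ring gives C8, O7, N9, C6, N4 and back to C8. The bromine atom stays on C6, which is set between N9 and N4. The dimethylamide group stays on C8, which is set between O7 and N4. N4 lies between the two substituted carbons. Every atom of both molecules is found in the product.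

Counted from the complex of the two partners, the energies are electronic, at B3LYP-D3(BJ)/def2-SVP in the gas phase; how far a bond has come is measured by the share made of its change in Wiberg bond order from end to end of the path. 14.7 kcal/mol is the barrier, -49.5 kcal/mol the reaction energy. The saddle point has C6-N4 at 2.01 Å (bond order 0.33) and O7-C8 at 2.27 Å (bond order 0.20). 22%: so far, on the mean, the two forming bonds have come at the saddle point; over 59 steps of the class, computed alike, the median is 21%, and the middle eight tenths run from 19% to 23%: this step lies at the upper edge of that span, within a point of its end. Halved at the median of their reaction energies, -52.5 kcal/mol, these steps show a median of 20% at the saddle points of the more downhill half and of 22% in the other half: in this class the bonds have come less far at the saddle points of the more downhill steps; this step is of the less downhill half. Three classes computed alike, in the order of their median reaction energies, each with that median and with the median of how far the bonds have come at its saddle points: this step's class, 59 steps: -52.5 kcal/mol, 21%; a Chapman rearrangement, 126 steps: -18.7 kcal/mol, 46%; an azide-tetrazole ring closure, 385 steps: +0.9 kcal/mol, 36%. In this step's class the bonds have come within 2 points of the class's median in eight of ten or more of the steps: so much to allow for on a next step of the class; less far the more downhill that next step is. At the more reliable ωB97M-V/def2-TZVP the median reaction energy for the azide-tetrazole ring closure would be about -5 kcal/mol in place of +0.9 kcal/mol, so over half of the steps counted for it are downhill, not uphill.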